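I start with the drawing: `C/[N:9]=[C:4](C)/[CH:5]=[C:8](/F)[CH3:6]>>C[NH:9]/[C:4](C)=[CH:5]\[C:8](F)=[CH2:6]`. N9 carries a methyl group and is double-bonded to C4. C4 carries a methyl group of its own. C5 bears one hydrogen and is double-bonded to C8. C8 carries fluorine and the methyl carbon C6, and H6 sits on C6.

Now the bonds. H6-C6 breaks and H6-N9 forms. C4-N9 drops to a single bond and C5-C4 rises to a double bond. C8-C5 drops to a single bond and C6-C8 rises to a double bond. I can name the step now. As drawn, from left to right, this step is a [1,5] sigmatropic shift of hydrogen from a methyl group, cis to the imine carbon and facing the lone pair of nitrogen, to the nitrogen of a 1-azadiene, giving a dienamine.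

Next, the geometries. The saddle point and the minima on both sides were optimised at B3LYP-D3(BJ)/def2-SVP. Every other level is a single point on those geometries. I have two questions. How high is the barrier at each level? And how far does each number stand from that of the geometry's own level?

I need an energy now. What follows is electronic energy at B3LYP-D3(BJ)/def2-SVP in the gas phase, with each barrier counted from the reactant at its lowest located minimum, wherever nothing else is named. My starting number is a 22.3 kcal/mol barrier in electronic energy above the reactant at its lowest located minimum at B3LYP-D3(BJ)/def2-SVP in the gas phase. I go through the names in order, one functional after another. The next entry is a 23.8 kcal/mol barrier in electronic energy above the reactant at its lowest located minimum at B3LYP-D3(BJ)/def2-TZVP//B3LYP-D3(BJ)/def2-SVP in the gas phase. I note a 26.5 kcal/mol barrier in electronic energy above the reactant at its lowest located minimum at B3LYP/6-31G(d)//B3LYP-D3(BJ)/def2-SVP in the gas phase. Now I write down a 27.2 kcal/mol barrier in electronic energy above the reactant at its lowest located minimum at M06-2X/6-31G(d)//B3LYP-D3(BJ)/def2-SVP in the gas phase. Its neighbour on my list is a 25.1 kcal/mol barrier in electronic energy above the reactant at its lowest located minimum at M06-2X/6-311+G(d,p)//B3LYP-D3(BJ)/def2-SVP in the gas phase. My list closes with a 25.0 kcal/mol barrier in electronic energy above the reactant at its lowest located minimum at ωB97X-D/6-311+G(d,p)//B3LYP-D3(BJ)/def2-SVP in the gas phase.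

What about the two ends of the step? I keep the same order. I begin with a -0.4 kcal/mol reaction energy in electronic energy between the reactant and the product, each at its lowest located minimum at B3LYP-D3(BJ)/def2-SVP in the gas phase. Then I have a 0.2 kcal/mol reaction energy in electronic energy between the reactant and the product, each at its lowest located minimum at B3LYP-D3(BJ)/def2-TZVP//B3LYP-D3(BJ)/def2-SVP in the gas phase. Next I note a 3.2 kcal/mol reaction energy in electronic energy between the reactant and the product, each at its lowest located minimum at B3LYP/6-31G(d)//B3LYP-D3(BJ)/def2-SVP in the gas phase. The list continues with a 3.2 kcal/mol reaction energy in electronic energy between the reactant and the product, each at its lowest located minimum at M06-2X/6-31G(d)//B3LYP-D3(BJ)/def2-SVP in the gas phase. After that comes a 0.2 kcal/mol reaction energy in electronic energy between the reactant and the product, each at its lowest located minimum at M06-2X/6-311+G(d,p)//B3LYP-D3(BJ)/def2-SVP in the gas phase. I finish this list with a 1.2 kcal/mol reaction energy in electronic energy between the reactant and the product, each at its lowest located minimum at ωB97X-D/6-311+G(d,p)//B3LYP-D3(BJ)/def2-SVP in the gas phase.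

Back to the barriers, for my second question. I take each level in turn against my starting number. Set against B3LYP-D3(BJ)/def2-SVP, B3LYP-D3(BJ)/def2-TZVP//B3LYP-D3(BJ)/def2-SVP raises the barrier, counted from the reactant at its lowest located minimum, by 1.5 kcal/mol; both barriers are in electronic energy in the gas phase. I move on to the next name. Set against B3LYP-D3(BJ)/def2-SVP, B3LYP/6-31G(d)//B3LYP-D3(BJ)/def2-SVP raises the barrier, counted from the reactant at its lowest located minimum, by 4.2 kcal/mol; both barriers are in electronic energy in the gas phase. Now the first of the pair that shares a functional. Set against B3LYP-D3(BJ)/def2-SVP, M06-2X/6-31G(d)//B3LYP-D3(BJ)/def2-SVP raises the barrier, counted from the reactant at its lowest located minimum, by 4.9 kcal/mol; both barriers are in electronic energy in the gas phase. Its partner is next. Set against B3LYP-D3(BJ)/def2-SVP, M06-2X/6-311+G(d,p)//B3LYP-D3(BJ)/def2-SVP raises the barrier, counted from the reactant at its lowest located minimum, by 2.8 kcal/mol; both barriers are in electronic energy in the gas phase. One level remains. Set against B3LYP-D3(BJ)/def2-SVP, ωB97X-D/6-311+G(d,p)//B3LYP-D3(BJ)/def2-SVP raises the barrier, counted from the reactant at its lowest located minimum, by 2.7 kcal/mol; both barriers are in electronic energy in the gas phase.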